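I start with `CC1[N:2]2[C:7](C)=[CH:3][C:6]12O` and read off what sits where. C6 carries a hydroxyl group. C7 carries a methyl group. C3 carries one hydrogen and lies between C7 and C6. N2 is bonded to C7, to C6 and to a saturated carbon that bears the other methyl group. That saturated carbon is also bonded to C6, so N2, C6 and this carbon close a ring of three atoms. A second ring shares the C6-N2 edge; it has four atoms, N2, C7, C3 and C6.

Now the product, `CC1[N:2]=[C:7](C)[CH:3]=[C:6]1O`. I compare the two drawings bond by bond. C6-N2 breaks. C7-N2 rises to a double bond. C7-C3 drops to a single bond. C6-C3 rises to a double bond. With the shared edge gone, the two small rings merge into one ring of five atoms. The hydroxyl group now stands on a carbon-carbon double bond.

What would one expect from the drawings alone? The forecaster reasoned that the small nitrogen ring would be eager to open. It thought that the hydroxyl group on C6 should help the new double bond there. It reasoned that the nitrogen should pass readily into the new double bond to C7, so that the charge build-up would stay small. The forecaster expected a strongly exothermic step, so the transition state should come early. It reasoned that all the shifts would flow from one stretching bond, so the path should run in one smooth stage. The forecaster concluded that the barrier should be moderate.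

Now I walk the path. I fix my conventions: barriers are counted from the minimum at the reactant end of the path; unless something else is named they are given in electronic energy, in the gas phase, at B3LYP-D3(BJ)/def2-SVP. And for the bonds: the charges are IAO charges and the bond orders are of Wiberg's kind, in the IAO basis.

I watch the shared edge of the two rings and commit to that as my marker. The calculation gives a point on the climb: 21% into the stretch of the path in which the bonds change, the electronic energy at B3LYP-D3(BJ)/def2-SVP in the gas phase stands at 5.2 kcal/mol above the minimum at the reactant end of the path; C6-N2 is 1.67 Å long (bond order 0.75).

Where is the top? The calculation places it plainly: the transition state comes at 63% of the stretch of the path in which the bonds change. On the position: the blind forecast that the transition state would be early does not hold: judged by how far the bond changes have come, the transition state is central.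

How high is it there? The calculation gives a barrier of 9.5 kcal/mol in electronic energy above the minimum at the reactant end of the path at B3LYP-D3(BJ)/def2-SVP in the gas phase. Beside it the calculation puts a barrier of 11.7 kcal/mol in electronic energy above the minimum at the reactant end of the path at ωB97M-V/def2-TZVP//B3LYP-D3(BJ)/def2-SVP in the gas phase. On the height: the blind forecast of 18.0 kcal/mol for the barrier in electronic energy above the minimum at the reactant end of the path at B3LYP-D3(BJ)/def2-SVP in the gas phase came out 8.5 kcal/mol too high.

I go on past the top and look at the same edge again. The calculation gives a point near the product end: 93% into the stretch of the path in which the bonds change, the electronic energy at B3LYP-D3(BJ)/def2-SVP in the gas phase stands at 3.9 kcal/mol above the minimum at the reactant end of the path; C6-N2 is 2.06 Å long (bond order 0.19).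

One question is left, the form of the path. On that, the blind forecast that the path would run in one stage holds: the path has a single stage.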